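Notes on this step, for later use. Reading `c1ccc(O[CH2:3][C:4][Cl:6])cc1>>c1ccc(O/[CH:3]=[CH:4]/[Cl:6])cc1` from the left: C3 carries the phenoxy oxygen and two hydrogens, one of them H3, and its neighbour C4 carries Cl6 and no hydrogen. The step drawn here, read from left to right, is a 1,2-shift of hydrogen in a singlet carbene. H3 has to cross from C3 to C4: H3-C4 forms and H3-C3 breaks. C3-C4 is drawn single on the left and double on the right, so it rises to a double bond. The oxygen stays on C3 and Cl6 stays on C4.

Open points to work through. What are the lengths of the two bonds to H3 at the saddle point? Where does that point lie between reactant and product? How high is the climb, and where does the step end?

Geometry comes next. At the outset the calculation has H3-C3 measuring 1.11 Å at the reactant end of the path. The saddle point shows H3-C4 at 1.44 Å and H3-C3 at 1.25 Å at the transition state. The new bond ends with H3-C4 measuring 1.09 Å at the product end of the path. Which of the two carries the motion across the saddle point? The optimised structure has a single imaginary frequency of 754i cm-1, and H3-C4 makes up 73% of the stretching of the two forming and breaking bonds in the imaginary mode.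

Lengths of two different bonds are hard to compare directly, so bond orders are the tool for the next question. Bond orders are Wiberg bond orders in the IAO basis and charges are IAO charges, at B3LYP-D3(BJ)/def2-SVP. How far has each bond come? The saddle point has an H3-C4 bond order of 0.36 at the transition state and an H3-C3 bond order of 0.54. H3-C4 stands at 36% of its change in bond order, and H3-C3 stands at 40% of its change in bond order. Does one of them run ahead of the other? At the transition state, H3-C3 and H3-C4 are about equally far along. What about C3-C4 and Cl6-C4? The same structure carries a C3-C4 bond order of 1.31 at the transition state and a Cl6-C4 bond order of 1.10.

Where on the path does this place the saddle point? The two forming and breaking bonds have made 38% of their change in bond order on average. This is an early transition state, and along the path the bonds change in one stage.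

Which way does charge shift between the two carbons while H3 crosses? C3 has -0.07 e on C3 at the reactant end of the path and 0.04 e on C3 at the transition state. C4 has -0.14 e on C4 at the reactant end of the path and -0.29 e on C4 at the transition state.

Now the energies. Energies are given in electronic energy at PBE0-D3(BJ)/def2-SVP//B3LYP-D3(BJ)/def2-SVP in the gas phase, unless something else is named, and a barrier is counted from the reactant at its lowest located minimum. How high is the climb? The calculation finds a barrier in electronic energy above the reactant at its lowest located minimum at PBE0-D3(BJ)/def2-SVP//B3LYP-D3(BJ)/def2-SVP in the gas phase that comes to 10.1 kcal/mol. And where does the step end? The two ends of the step are separated by a -61.6 kcal/mol reaction energy in electronic energy between the separate, relaxed molecules of the two sides at PBE0-D3(BJ)/def2-SVP//B3LYP-D3(BJ)/def2-SVP in the gas phase.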